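The forecaster saw the structures, the bonds that change, the level and the medium. It saw no energy, no length and no charge. I start where it started, with the drawing: `Cl[C:7]1=[CH:1]C[CH:5]=[CH:2]1.C/[N:3]=[CH:4]/c1cccc(C#N)c1>>C[N:3]1[C@H:1]2C[C@H:5]([CH:2]=[C:7]2Cl)[C@@H:4]1c1cccc(C#N)c1`.

The step drawn here, read from left to right, is a hetero-Diels-Alder reaction of a diene with a heterodienophile.

Partner A is `Cl[C:7]1=[CH:1]C[CH:5]=[CH:2]1`, which bears C1, C2, C5 and C7, and partner B is `C/[N:3]=[CH:4]/c1cccc(C#N)c1`, which bears N3 and C4.

I read the drawing step by step. Two bonds form: C5-C4 and C1-N3. The new ring holds C1, C7, C2, C5, C4 and N3. C5-C2, C7-C1 and C4-N3 each drop to a single bond, and C2-C7 rises to a double bond. Chlorine stays on C7. The methyl group stays on N3. C4 carries the aryl ring, and the cyano group stands meta on that ring.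

I follow the forecaster through the height of the barrier. The forecaster reasoned that a neutral imine would be a poor partner for the diene. It reasoned that no strong acceptor would sit directly on the double bond. It judged that the remote cyano group would help only weakly. It expected the chlorine on C7 to perturb the diene only slightly. It expected a barrier clearly above that of an activated alkene dienophile.

I follow it next to the lengths. The forecaster reasoned that the imine carbon C4 would be the electrophilic end, and it thought that C5-C4 should run ahead and be the shorter bond. It thought the nitrogen less eager to bond early, so C1-N3 should lag and stay longer. The forecaster concluded that one advanced bond and one lagging bond would put the transition state midway between reactants and product, a central one.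

I turn to the calculation, and I fix the energy convention: unless something else is named, barriers are counted from the separated molecules and given in electronic energy, in the gas phase, at B3LYP-D3(BJ)/def2-SVP. The climb comes out as a 19.4 kcal/mol barrier above the separated molecules, in electronic energy at B3LYP-D3(BJ)/def2-SVP in the gas phase. The blind forecast of 24.0 kcal/mol for the barrier in electronic energy above the separated molecules at B3LYP-D3(BJ)/def2-SVP in the gas phase proved 4.6 kcal/mol too high.

The whole step then carries a reaction energy of -14.4 kcal/mol between the separate, relaxed molecules of the two sides, in electronic energy at B3LYP-D3(BJ)/def2-SVP in the gas phase.

I look at the frontier orbitals of the two partners. The gap from the HOMO of partner B to the LUMO of partner A, 6.3 eV, is larger than the gap from the HOMO of partner A to the LUMO of partner B, 4.2 eV.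

I move to the geometry, and I start with C5-C4 at 2.28 Å at the transition state. The forecast of 2.15 Å for C5-C4 proved 0.13 Å too short, which counts as a hit. For scale I take C5-C4 at 1.58 Å at the product end of the path.

On the nitrogen side I find C1-N3 at 1.95 Å at the transition state. The forecast of 2.45 Å for C1-N3 proved 0.50 Å too long. Its counterpart for scale is C1-N3 at 1.49 Å at the product end of the path.

Along the path the bonds change in one stage.

How far have the bonds come? I fix my terms for that question: by bond order is meant the Wiberg bond order in the IAO basis, by charge the IAO charge. Partner A has given up 0.13 e of charge at the transition state. In the ring of partner A I read a C2-C7 bond order of 1.44 at the transition state, with a C5-C2 bond order of 1.39 and a C7-C1 bond order of 1.30. Partner B keeps a C4-N3 bond order of 1.40.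

I go to the forming bonds. C5-C4 stands at 38% of its change in bond order, and C1-N3 stands at 52% of its change in bond order. The forecast that C5-C4 would run ahead and be the shorter bond does not hold: C1-N3 leads and is shorter. The two forming bonds have made 45% of their change in bond order on average. The pair reaches a synchronicity of 0.85 at the transition state.

The blind forecast that the transition state would be central holds: the saddle point is central.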